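The forecaster could see the structures, the bonds that change, the level, the medium and what was asked. It could see no number of the calculation. I start from the same drawing: `C[S:7][O:8][CH2:6][C:3]#[C:4]c1ccccn1>>C[S@@:7](=[O:8])[C:4](c1ccccn1)=[C:3]=[CH2:6]`. The step drawn here, read from left to right, is a [2,3]-sigmatropic rearrangement of a propargylic sulfenate to an allenyl sulfoxide.

I read the atoms along the chain. A methyl group stands on S7. S7 is joined to O8, O8 to the methylene carbon C6, and C6 to C3. C3 is tied by a triple bond to C4, and C4 bears the pyridine ring. On the right, S7 carries the methyl group, O8 and C4, while C4, C3 and C6 make up the allene. So C4-S7 forms and C6-O8 breaks. C3-C6 rises to a double bond, O8-S7 rises to a double bond, and the triple bond C4-C3 becomes a double bond. At the transition state the reacting atoms form a ring of five atoms: S7, O8, C6, C3 and C4. I commit to that picture.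

Now the forecaster's path. The forecaster reasoned that the sulfur-oxygen link would be weak and polarized. It reasoned that a soft, nucleophilic sulfur would attack C4 easily. The forecaster thought the pyridine ring would stabilize the transition state. It guessed a figure for the barrier from these points. The forecaster expected the product sulfoxide to lie clearly below the reactant. It judged that the oxygen would be a good leaving atom. The forecaster concluded that the transition state should come early. It pictured C6-O8 as only modestly stretched at that point. It expected C4-S7 to be still long, with the sulfur hovering over the alkyne. It guessed one distance for each of these two bonds.

I leave the forecast there and go to the energy. What follows is electronic energy at ωB97M-V/def2-TZVP on geometries from B3LYP-D3(BJ)/def2-SVP in the gas phase, with each barrier counted from the reactant at its lowest located minimum, wherever nothing else is named. Does a continuum move the barrier? At B3LYP-D3(BJ)/def2-SVP, in electronic energy, the SMD (solvation model based on density) continuum model of acetonitrile in place of the gas phase moves the barrier, counted from the reactant at its lowest located minimum, by 0.4 kcal/mol: the two values count as about the same. At B3LYP-D3(BJ)/def2-SVP, in electronic energy, the SMD (solvation model based on density) continuum model of toluene in place of the gas phase moves the barrier, counted from the reactant at its lowest located minimum, by 0.3 kcal/mol: the two values count as about the same. Next I line up the methods. With the saddle point and the minima on both sides kept as optimised at B3LYP-D3(BJ)/def2-SVP, the barrier in electronic energy above the reactant at its lowest located minimum in the gas phase comes to 16.5 kcal/mol at B3LYP-D3(BJ)/def2-SVP, 10.6 kcal/mol at B3LYP-D3(BJ)/def2-TZVP, 14.4 kcal/mol at PBE0-D3(BJ)/def2-SVP, 8.5 kcal/mol at PBE0-D3(BJ)/def2-TZVP and 13.4 kcal/mol at ωB97M-V/def2-TZVP. The blind forecast of 18.0 kcal/mol for the barrier in electronic energy above the reactant at its lowest located minimum at ωB97M-V/def2-TZVP//B3LYP-D3(BJ)/def2-SVP in the gas phase came out 4.6 kcal/mol too high.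

I want the balance of the step as well. The calculation gives a reaction energy of -5.2 kcal/mol at ωB97M-V/def2-TZVP//B3LYP-D3(BJ)/def2-SVP in the gas phase, in electronic energy, between the reactant and the product, each at its lowest located minimum.

Now the saddle point itself. I begin with the bond that forms. The path ends with C4-S7 at 1.87 Å at the product end of the path, and the saddle point has C4-S7 at 2.00 Å at the transition state. The forecast of 2.45 Å for C4-S7 came out 0.45 Å too long.

Then the bond that breaks. The path opens with C6-O8 at 1.42 Å at the reactant end of the path, and the saddle point has C6-O8 at 1.79 Å at the transition state. The forecast of 1.95 Å for C6-O8 came out 0.16 Å too long.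

I switch from lengths to the electrons in the bonds. The bond orders are of Wiberg's kind, in the IAO basis and the charges are IAO charges, at B3LYP-D3(BJ)/def2-SVP. At the saddle point I read a C4-S7 bond order of 0.65 at the transition state and a C6-O8 bond order of 0.54. Along the chain I find a C3-C6 bond order of 1.40, an O8-S7 bond order of 1.06 and a C4-C3 bond order of 2.01.

The charges come atom by atom. For the sulfur I set S7 with a charge of 0.32 e at the reactant end of the path beside S7 with a charge of 0.85 e at the transition state. For the oxygen I set O8 with a charge of -0.49 e at the reactant end of the path beside O8 with a charge of -0.66 e at the transition state.

One question remains: how far along is the step at its saddle point? C4-S7 has made 84% of its change in bond order. C6-O8 has made 44% of its change in bond order. C4-S7 is further along than C6-O8 at the transition state. The two forming and breaking bonds have made 64% of their change in bond order on average at the transition state, with a synchronicity of 0.69 at the transition state. The blind forecast that the transition state would be early does not hold: the transition state is late.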